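Which groups sit on or next to the reacting atoms in `O=[C:1]1[CH2:8]/[C:2](=C/OC(F)(F)F)[O:9]1>>O=[C:1]=[CH2:8].FC(F)(F)OC=[C:2]=[O:9]`? C1 bears a carbonyl oxygen outside the ring. C8 is a methylene carbon with two hydrogens and no other substituent. C2 bears a carbon outside the ring through a double bond, and that outer carbon carries one hydrogen and the trifluoromethoxy group. The oxygen of that group stands on the outer carbon, and its three fluorines stand on its own carbon. O9 is the ring oxygen and is bonded to C1 and C2 alone.

What is the reactant as a whole? The molecule `O=[C:1]1[CH2:8]/[C:2](=C/OC(F)(F)F)[O:9]1` holds a four-membered ring of three carbons and one oxygen. The ring runs C1, C8, C2, O9 and back to C1, so C1 with its carbonyl oxygen and O9 make up the lactone link, and the outer carbon on C2 is the alkylidene carbon.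

What comes out? Two molecules leave the ring. One is `[CH2:8]=[C:1]=O`, built from C1, its carbonyl oxygen, C8 and the two hydrogens on C8. The other is `[O:9]=[C:2]=COC(F)(F)F`, built from C2, O9, the outer carbon and the trifluoromethoxy group.

As drawn, from left to right, this step is a [2+2] cycloreversion of a 4-alkylidene beta-lactone to two ketenes.

Which bonds change? Two ring bonds break, C8-C2 and C1-O9, and these two share no atom. No bond forms between atoms that stand apart in the reactant. C8-C1 rises to a double bond, and O9-C2 rises to a double bond. The four ring atoms thus divide into two pairs: C1 and C8 end in the plain ketene, C2 and O9 in the substituted one.

What stays as drawn? The carbonyl oxygen stays double-bonded to C1, the outer carbon stays double-bonded to C2, and the trifluoromethoxy group stays on the outer carbon. C1 and C2 each end with two double bonds: C1 to its oxygen and to C8, C2 to the outer carbon and to O9. C8 ends as the methylene end of the plain ketene, with its two hydrogens.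

How far a bond has come means the share that it has made of its change in Wiberg bond order between the path's two ends; energies are electronic, at B3LYP-D3(BJ)/def2-SVP, in the gas phase, counted from the minimum at the reactant end of the path. The step has a barrier of 46.5 kcal/mol and a reaction energy of +31.5 kcal/mol. At the saddle point C8-C2 measures 1.62 Å (bond order 0.75) and C1-O9 measures 2.40 Å (bond order 0.15).

On the mean the two breaking bonds have come 55% of their way at the saddle point; the 53 steps of its class computed alike show a median of 57%, eight of ten between 54% and 62%: this step lies at the lower edge of that span, within a point of its end. These steps split at their median reaction energy, +24.5 kcal/mol: the less uphill half has its saddle points at a median of 60%, the other half at 56%: in this class the bonds have come further at the saddle points of the less uphill steps; this step is of the more uphill half. Taken class by class, 154 classes computed alike: the classes' saddle points lie at a median of 26% in the third with the most downhill median reaction energies (-108.0 kcal/mol to -35.0 kcal/mol), 39% in the middle third, 51% in the third at the uphill end (-10.0 kcal/mol to +38.3 kcal/mol); this step's class, at +24.5 kcal/mol, belongs to the last third; for related steps textbooks know this direction, the more downhill the earlier the saddle point, as the Hammond postulate; inside this step's own class, as said, the halves do not show it.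

Over the steps of this step's class the bond in C8-C2's place is the further along at the saddle point in 0 of every 100, the one in C1-O9's place in 98; in 2 the two are level or no call can be made; in this step C1-O9 is the further along. Within 5 points of the median of this step's class: there lie eight of ten or more of its steps, and so much a next step of the class has to allow for.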